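Bonds to keep track of in `COc1ccccc1[N:5]1[CH2:4][C:8](C)(C)[C:1]1=O>>COc1ccccc1[N:5]=[C:1]=O.C[C:8](C)=[CH2:4]`: C8-C1 and C4-N5 break, and no atom pair that starts apart gets joined. Reading the left side, N5, C4, C8 and C1 make up a four-membered ring. C1 carries the carbonyl oxygen, C8 carries two methyl groups, C4 is a methylene, and N5 carries an ortho-methoxyphenyl group. Cutting those two ring bonds leaves two fragments: N5 stays joined to C1, and C4 stays joined to C8. On the right, C8-C4 rises to a double bond, which gives the alkene with both methyl groups on C8. N5-C1 rises to a double bond as well, and C1 keeps its oxygen, which gives the isocyanate with the aryl group on N5.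

The step drawn here, read from left to right, is a [2+2] cycloreversion of a beta-lactam to an alkene and an isocyanate.

The saddle point and the minima on both sides were optimised at B3LYP-D3(BJ)/def2-SVP. The other two levels in these notes are single points on those geometries. Two things are open. How high is the barrier for this step, and what does the reaction energy come to? And how far do those numbers differ from level to level?

Unless something else is named, an energy here is an electronic energy at B3LYP-D3(BJ)/def2-SVP in the gas phase and a barrier is counted from the reactant at its lowest located minimum. Start at the level of the geometries. The calculation gives a barrier that comes to 56.1 kcal/mol in electronic energy above the reactant at its lowest located minimum at B3LYP-D3(BJ)/def2-SVP in the gas phase. For the overall change, the step has a reaction energy that comes to 15.4 kcal/mol in electronic energy between the separate, relaxed molecules of the two sides at B3LYP-D3(BJ)/def2-SVP in the gas phase.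

What do the same questions get at M06-2X/6-31G(d)? This single point gives a barrier that comes to 60.3 kcal/mol in electronic energy above the reactant at its lowest located minimum at M06-2X/6-31G(d)//B3LYP-D3(BJ)/def2-SVP in the gas phase. For the overall change, it gives a reaction energy that comes to 18.7 kcal/mol in electronic energy between the separate, relaxed molecules of the two sides at M06-2X/6-31G(d)//B3LYP-D3(BJ)/def2-SVP in the gas phase. In electronic energy in the gas phase, the change from B3LYP-D3(BJ)/def2-SVP to M06-2X/6-31G(d)//B3LYP-D3(BJ)/def2-SVP raises the barrier, counted from the reactant at its lowest located minimum, by 4.2 kcal/mol.

And at ωB97X-D/def2-SVP? Here the step has a barrier that comes to 65.1 kcal/mol in electronic energy above the reactant at its lowest located minimum at ωB97X-D/def2-SVP//B3LYP-D3(BJ)/def2-SVP in the gas phase. The overall change comes out as a reaction energy that comes to 21.8 kcal/mol in electronic energy between the separate, relaxed molecules of the two sides at ωB97X-D/def2-SVP//B3LYP-D3(BJ)/def2-SVP in the gas phase. In electronic energy in the gas phase, the change from B3LYP-D3(BJ)/def2-SVP to ωB97X-D/def2-SVP//B3LYP-D3(BJ)/def2-SVP raises the barrier, counted from the reactant at its lowest located minimum, by 9.0 kcal/mol.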